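Take the bonds that have to be made and broken in `CC(C)(C)[CH:9]=[C:7]=O.O=[C:2]=[CH:5]F>>CC(C)(C)[C@@H:9]1[C:7](=O)[C@@H:5](F)[C:2]1=O`. Two bonds form, C9-C2 and C7-C5. The other two bonds named in the change stay in place as bonds: C9-C7 drops to a single bond, and C5-C2 drops to a single bond. In the left-hand molecule, `CC(C)(C)[CH:9]=[C:7]=O`, C9 carries the tert-butyl group and a hydrogen, and C7 carries an oxygen. In the other molecule, `O=[C:2]=[CH:5]F`, C5 carries the fluorine and a hydrogen, and C2 carries an oxygen. The drawn product, `CC(C)(C)[C@H:9]1[C:2](=O)[C@H:5](F)[C:7]1=O`, is a four-membered ring of carbon atoms with two ketone groups. In it, C7 and C2 each bear a ketone oxygen, with C9 and C5 between them.

As drawn, from left to right, this step is a [2+2] cycloaddition of two ketenes to a cyclobutane-1,3-dione.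

The drawing leaves open everything a careful reader has to ask. Where on the path does the transition state lie? How high does it stand? And do the two new bonds change together or one after the other? None of this can be read from the structures, and each question needs its own number from the calculation.

Any height needs a stated reference. Unless something else is named, an energy here is an electronic energy at B3LYP-D3(BJ)/def2-SVP in the gas phase, and a barrier is counted from the complex of the two partners. Any talk of how far a bond has come needs a stated measure as well. By bond order is meant the Wiberg bond order in the IAO basis, by charge the IAO charge.

What is there to look at in the molecule near the opening of the stretch? Two distances, C9-C2 and C7-C5, and the energy beside them. 1% into the stretch of the path in which the bonds change, the electronic energy at B3LYP-D3(BJ)/def2-SVP in the gas phase stands at 3.5 kcal/mol above the complex of the two partners; C9-C2 is 2.54 Å long (bond order 0.10), C7-C5 is 3.04 Å long (0.01).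

These are the positions of the atoms at one point, and one point is no profile. The next thing to pin down is the summit of the energy. Where does it come, counted along the stretch? The transition state comes at 30% of the stretch of the path in which the bonds change. Judged by how far the bond changes have come, the transition state is early.

How high is that summit? The calculation gives a barrier in electronic energy above the complex of the two partners at B3LYP-D3(BJ)/def2-SVP in the gas phase that comes to 8.6 kcal/mol. Beside it stands a barrier in electronic energy above the complex of the two partners at ωB97M-V/def2-TZVP//B3LYP-D3(BJ)/def2-SVP in the gas phase that comes to 10.7 kcal/mol.

That answers the question of height and leaves the question of sequence. Do C9-C2 and C7-C5 move as a pair, or one after the other? Along the path C9-C2 changes before C7-C5. A sceptic wants that in figures, and the figure to ask for is the place on the stretch where each bond stands at the middle of its own change. C9-C2 reaches half of its change at 28% of the stretch of the path in which the bonds change, and C7-C5 reaches half of its change at 62% of that stretch.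

What remains to inspect is the ring of four carbon atoms itself. How do the two new contacts stand at the middle of the stretch, and what is the energy there? 50% into the stretch of the path in which the bonds change, the electronic energy at B3LYP-D3(BJ)/def2-SVP in the gas phase stands at 5.5 kcal/mol above the complex of the two partners; C9-C2 is 1.59 Å long (bond order 0.83), C7-C5 is 2.44 Å long (0.29). The point at 50% of that stretch is not the path's end: its energy stands 38.1 kcal/mol above the minimum at the product end of the path. The calculation finds a -32.6 kcal/mol reaction energy in electronic energy between the minima at the two ends of the path at B3LYP-D3(BJ)/def2-SVP in the gas phase.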